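The case is `O=C(C(F)(F)F)[C:1]#[N+:7][S-:4].C/[CH:3]=[N:8]/c1ccccc1>>C[C@@H:3]1[C:1](C(=O)C(F)(F)F)=[N:7][S:4][N:8]1c1ccccc1`. On the left, C1 carries a carbonyl group, which in turn bears a trifluoromethyl group, and C1 is joined to N7, which is joined to S4. In the second partner, C3 carries a methyl group and a hydrogen, while N8 carries a phenyl group. Two bonds form, C1-C3 and S4-N8, and the product contains a five-membered ring of C3, C1, N7, S4 and N8. C3-N8 drops to a single bond, and C1-N7 is drawn double in the product. As drawn, from left to right, this step is a 1,3-dipolar cycloaddition of a nitrile sulfide to an imine. This way round is one of two ways in which these two partners could add; calculation alone does not settle which way such partners take in an experiment.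

The saddle point and the minima on both sides were optimised at B3LYP-D3(BJ)/def2-SVP, and each further level named below is a single point on those geometries. How high is the barrier at the level of the geometries? How far from that value does each other level stand, and which reaction energy goes with each? Here the level is B3LYP-D3(BJ)/def2-SVP in the gas phase, energies are told in electronic energy and a barrier is measured from the separated molecules, save where something else is named.

The calculation finds a barrier that comes to 4.2 kcal/mol above the separated molecules, in electronic energy at B3LYP-D3(BJ)/def2-SVP in the gas phase. For the step as a whole there is a -32.9 kcal/mol reaction energy between the separate, relaxed molecules of the two sides, in electronic energy at B3LYP-D3(BJ)/def2-SVP in the gas phase.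

What remains once the dispersion term is taken away? The answer is a barrier that comes to 14.7 kcal/mol above the separated molecules, in electronic energy at B3LYP/def2-SVP//B3LYP-D3(BJ)/def2-SVP in the gas phase. Beside it stands a -22.6 kcal/mol reaction energy between the separate, relaxed molecules of the two sides, in electronic energy at B3LYP/def2-SVP//B3LYP-D3(BJ)/def2-SVP in the gas phase. At B3LYP-D3(BJ)/def2-SVP, in electronic energy, the D3(BJ) dispersion term lowers the barrier, counted from the separated molecules, by 10.5 kcal/mol.

The next pair of levels changes the basis set. One of the two gives a barrier that comes to 4.0 kcal/mol above the separated molecules, in electronic energy at B3LYP-D3(BJ)/6-31G(d)//B3LYP-D3(BJ)/def2-SVP in the gas phase. Its companion figure is a -31.7 kcal/mol reaction energy between the separate, relaxed molecules of the two sides, in electronic energy at B3LYP-D3(BJ)/6-31G(d)//B3LYP-D3(BJ)/def2-SVP in the gas phase. Set against B3LYP-D3(BJ)/def2-SVP, B3LYP-D3(BJ)/6-31G(d)//B3LYP-D3(BJ)/def2-SVP moves the barrier, counted from the separated molecules, by 0.2 kcal/mol: the two values count as about the same; both barriers are in electronic energy in the gas phase. The other member of the pair gives a barrier that comes to 14.5 kcal/mol above the separated molecules, in electronic energy at B3LYP/6-31G(d)//B3LYP-D3(BJ)/def2-SVP in the gas phase. The step there carries a -21.5 kcal/mol reaction energy between the separate, relaxed molecules of the two sides, in electronic energy at B3LYP/6-31G(d)//B3LYP-D3(BJ)/def2-SVP in the gas phase. Set against B3LYP-D3(BJ)/def2-SVP, B3LYP/6-31G(d)//B3LYP-D3(BJ)/def2-SVP raises the barrier, counted from the separated molecules, by 10.3 kcal/mol; both barriers are in electronic energy in the gas phase.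

Two levels built on other functionals remain. The first of them has a barrier that comes to 9.4 kcal/mol above the separated molecules, in electronic energy at ωB97X-D/def2-SVP//B3LYP-D3(BJ)/def2-SVP in the gas phase. With it goes a -39.9 kcal/mol reaction energy between the separate, relaxed molecules of the two sides, in electronic energy at ωB97X-D/def2-SVP//B3LYP-D3(BJ)/def2-SVP in the gas phase. Set against B3LYP-D3(BJ)/def2-SVP, ωB97X-D/def2-SVP//B3LYP-D3(BJ)/def2-SVP raises the barrier, counted from the separated molecules, by 5.2 kcal/mol; both barriers are in electronic energy in the gas phase. The second has a barrier that comes to 11.2 kcal/mol above the separated molecules, in electronic energy at ωB97M-V/def2-TZVP//B3LYP-D3(BJ)/def2-SVP in the gas phase. For the step as a whole it gives a -42.5 kcal/mol reaction energy between the separate, relaxed molecules of the two sides, in electronic energy at ωB97M-V/def2-TZVP//B3LYP-D3(BJ)/def2-SVP in the gas phase. Set against B3LYP-D3(BJ)/def2-SVP, ωB97M-V/def2-TZVP//B3LYP-D3(BJ)/def2-SVP raises the barrier, counted from the separated molecules, by 7.0 kcal/mol; both barriers are in electronic energy in the gas phase.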